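Notes to self, drawing first. The diene `C/[CH:4]=[CH:1]/[CH:9]=[CH:7]/CO` carries a methyl group on C4 and a hydroxymethyl group on C7, and C1 and C9 between them bear hydrogen alone. The alkyne `N#C[C:2]#[CH:8]` carries a cyano group on C2 and one hydrogen on C8. Whole reaction as drawn: `C/[CH:4]=[CH:1]/[CH:9]=[CH:7]/CO.N#C[C:2]#[CH:8]>>C[C@@H:4]1[CH:1]=[CH:9][C@H:7](CO)[CH:8]=[C:2]1C#N`. As drawn, from left to right, this step is a Diels-Alder reaction with an alkyne as the dienophile.

Start with the diene. Its four reacting carbons run C4, C1, C9, C7, with double bonds at C4-C1 and C9-C7 and a single bond at C1-C9 between them; both double bonds are drawn trans. C4 and C7 are the two ends of that unit. The alkyne offers C2 and C8, joined by a triple bond. Two new carbon-carbon bonds are needed, and the labels say where: C4-C2 forms, and C7-C8 forms. The methyl-bearing end of the diene bonds to the cyano-bearing carbon of the alkyne, and the hydroxymethyl-bearing end bonds to the carbon with the hydrogen. Four drawn bonds change order in the same step. C1-C9 rises to a double bond. C4-C1 drops to a single bond, and so does C9-C7. C2-C8 drops to a double bond. At the saddle point the reacting atoms C4, C1, C9, C7, C8 and C2 form a ring of six atoms.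

The product `C[C@@H:4]1[CH:1]=[CH:9][C@H:7](CO)[CH:8]=[C:2]1C#N` is new by its six-membered carbon ring, which holds two double bonds. C4 and C7 are now ring carbons with four single bonds each, drawn as stereocentres: C4 bears the methyl group and a hydrogen, C7 the hydroxymethyl group and a hydrogen. C2 bears the cyano group and C8 a hydrogen, both now alkene carbons.

Counted from the separated molecules; in this class two molecules meet at the saddle point; all at B3LYP-D3(BJ)/def2-SVP in the gas phase, the geometries and harmonic frequencies too. Vibrations keep half a quantum each even at absolute zero: the zero-point energy; its change on the way to the saddle point goes into the barrier. This reaction's barrier: 10.3 kcal/mol in electronic energy, 11.4 kcal/mol with zero-point energy; the correction is +1.1 kcal/mol. Four in five of 78 counted reactions of the class show a correction from +0.6 kcal/mol to +1.2 kcal/mol, median +1.0 kcal/mol. A margin of 0.4 kcal/mol around the electronic barrier plus 1.0 kcal/mol took in at least four in five of these reactions: keep it for a further reaction. Here: 10.3 kcal/mol plus 1.0 kcal/mol makes 11.3 kcal/mol, against 11.4 kcal/mol computed: 0.1 kcal/mol apart, inside the margin. This step's electronic barrier is better taken from ωB97M-V/def2-TZVP, which on the same geometries gives 18.3 kcal/mol.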